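As a synthetic chemist I start with the drawing, `CC/[C:7](C)=[S+:8]/[O-:3].COC(=O)[CH:2]=[CH2:6]>>CC[C@@:7]1(C)[S:8][O:3][C@H:2](C(=O)OC)[CH2:6]1`: C7 carries a methyl and an ethyl group and is double-bonded to S8, S8 bears O3, C2 carries the ester group, and C6 is a plain methylene end. As drawn, from left to right, this step is a 1,3-dipolar cycloaddition of a sulfine (a thiocarbonyl oxide) to an alkene. Partner A is `CC/[C:7](C)=[S+:8]/[O-:3]`, which bears O3, C7 and S8, and partner B is `[CH2:6]=[CH:2]C(=O)OC`, which bears C2 and C6. Two bonds form, C7-C6 and O3-C2. In the same step C7-S8 and C6-C2 drop to single bonds. C7 keeps its methyl and ethyl groups, and C2 keeps its ester group. The product is a ring of five atoms: C7, S8, O3, C2 and C6.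

What might those groups do to the approach? From the structures one would expect C7 to act as the nucleophilic end of the dipole and C6 as the electrophilic end of the alkene. The forecaster reasoned that the carbon-carbon bond would carry the main charge transfer and would be the bond further along. The forecaster expected the carbon-oxygen bond to stay long, since C2 should be the less electrophilic carbon. The forecaster thought that the two groups on C7 would keep the carbon-carbon distance from getting very short, but that C6 would still give the shorter forming bond. The forecaster reasoned that joining two molecules into one would add an entropy cost on top of the electronic barrier.

Now to the top of the climb, and how far apart the reacting atoms stand there. The optimised saddle point has a single imaginary frequency of 403i cm-1 and 2.12 Å for C7-C6 and 2.22 Å for O3-C2 at the transition state. The finished ring has a C7-C6 distance of 1.55 Å at the product end of the path and an O3-C2 distance of 1.44 Å. The blind forecast of 2.25 Å for C7-C6 at the transition state came out 0.13 Å too long, which counts as a hit. On the carbon-oxygen distance, the forecast of 2.45 Å for O3-C2 came out 0.23 Å too long.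

Distances alone leave open how much bonding has changed, so bond orders come next. The bond orders are of Wiberg's kind, in the IAO basis and the charges are IAO charges, at B3LYP-D3(BJ)/def2-SVP. The saddle point carries a C7-C6 bond order of 0.44 at the transition state and an O3-C2 bond order of 0.30. C7-C6 stands at 45% of its change in bond order, and O3-C2 stands at 31% of its change in bond order. The blind forecast that C7-C6 would be further along than O3-C2 at the transition state has the numbers leaning in its favour: they put C7-C6 ahead, though not by enough on every measure for a firm call. The bonds giving way stand at a C7-S8 bond order of 1.22 at the transition state and a C6-C2 bond order of 1.47. The calculation assigns the step a synchronicity of 0.82 at the transition state. The two forming bonds have made 38% of their change in bond order on average at the transition state, and the saddle point is early. The path runs in one stage.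

Which pair of frontier orbitals stands closest across the two molecules? The gap from the HOMO of partner B to the LUMO of partner A at B3LYP-D3(BJ)/def2-SVP, 5.9 eV, is larger than the gap from the HOMO of partner A to the LUMO of partner B at B3LYP-D3(BJ)/def2-SVP, 4.9 eV.

Then comes the price of getting there, and energies need a convention. Unless something else is named, an energy here is a free energy (harmonic, 1 M) at ωB97M-V/def2-TZVP on geometries from B3LYP-D3(BJ)/def2-SVP in the gas phase, and a barrier is counted from the separated molecules. What does it cost to bend each partner into shape? The electronic distortion energy of partner A at B3LYP-D3(BJ)/def2-SVP in the gas phase, 20.1 kcal/mol, is larger than that of partner B, 7.8 kcal/mol. Once bent, the two partners pay part of that back: the 20.1 kcal/mol of electronic energy to distort partner A, the 7.8 kcal/mol of electronic energy to distort partner B and the electronic interaction energy of -18.2 kcal/mol between them add up to the barrier of 9.7 kcal/mol in electronic energy above the separated molecules at B3LYP-D3(BJ)/def2-SVP in the gas phase.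

Back in free energy, the calculation arrives at a barrier of 34.5 kcal/mol in free energy (harmonic, 1 M) above the separated molecules at ωB97M-V/def2-TZVP//B3LYP-D3(BJ)/def2-SVP in the gas phase. The blind forecast of 24.0 kcal/mol for the barrier in free energy (harmonic, 1 M) above the separated molecules at ωB97M-V/def2-TZVP//B3LYP-D3(BJ)/def2-SVP in the gas phase came out 10.5 kcal/mol too low. Where does the step end once the ring has closed? The closing figure is a reaction energy in free energy (harmonic, 1 M) between the separate, relaxed molecules of the two sides at ωB97M-V/def2-TZVP//B3LYP-D3(BJ)/def2-SVP in the gas phase that comes to -12.2 kcal/mol. The transition state computed for this step is the exo one.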